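`O=[C:6]1[CH2:4][C@:1](c2ccc(Br)cc2)(C(F)(F)F)[O:2]1`

The question: what has to happen to C4-C1 and O2-C6 in `O=[C:6]1[CH2:4][C@:1](c2ccc(Br)cc2)(C(F)(F)F)[O:2]1>>O=[C:6]=[CH2:4].FC(F)(F)[C:1](c1ccc(Br)cc1)=[O:2]`, and what barrier does that step carry?

The step drawn here, read from left to right, is a [2+2] cycloreversion of a beta-lactone to a ketene and a carbonyl compound.

Two bonds break: C4-C1 and O2-C6. No pair of atoms that stood apart in the reactant becomes bonded. The reactant `O=[C:6]1[CH2:4][C@:1](c2ccc(Br)cc2)(C(F)(F)F)[O:2]1` is a four-membered ring that runs C1, O2, C6, C4 and back to C1. O2 is the ring oxygen of the lactone, and C6 is its carbonyl carbon, which carries a second oxygen outside the ring by a double bond. That double bond stands on both sides of the reaction as drawn. C4 is a methylene group between C6 and C1. C1 is a quaternary carbon and a stereocentre as drawn: beyond O2 and C4 it bears a trifluoromethyl group and a para-bromophenyl group, and no hydrogen. The two bonds that break lie opposite each other in the ring, so the ring opens into two fragments, one with C4 and C6, the other with C1 and O2. C4-C6 rises to a double bond, and C1-O2 rises to a double bond. In the ketene `[CH2:4]=[C:6]=O`, C6 bears C4 and the outer oxygen by double bonds, and C4 is a methylene end. In the carbonyl compound `[O:2]=[C:1](c1ccc(Br)cc1)C(F)(F)F`, C1 bears O2 by a double bond beside its trifluoromethyl and para-bromophenyl groups, and the stereocentre is gone.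

The geometries come from B3LYP-D3(BJ)/def2-SVP; the barriers, electronic energies in the gas phase, count from the reactant at its lowest located minimum.

-2.6 kcal/mol: by so much this step's barrier moves from B3LYP-D3(BJ)/def2-SVP, 52.6 kcal/mol, to B3LYP-D3(BJ)/def2-TZVP, 50.0 kcal/mol.

Its class, 164 steps computed alike, has a median of -2.8 kcal/mol for that change, with eight of ten from -3.6 kcal/mol to -2.3 kcal/mol: this step lies inside that span.

For a next step of this class computed alike: add the class's median to the barrier at B3LYP-D3(BJ)/def2-SVP and allow for 0.8 kcal/mol: in eight of ten or more of these steps the sum lay that near the barrier at B3LYP-D3(BJ)/def2-TZVP.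

For this step too the sum came within the allowance: 49.8 kcal/mol, 0.2 kcal/mol from its barrier at B3LYP-D3(BJ)/def2-TZVP; without the median added the miss is 2.6 kcal/mol; this step is one of the 164 steps counted. This step's barrier is better taken from ωB97M-V/def2-TZVP, which on the same geometries gives 58.8 kcal/mol.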